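`C[C@@H:1]1[CH:8]=[C:9]([N+](=O)[O-])[CH2:3][N:2]=[N:4]1>>C/[CH:1]=[CH:8]/[C:9]([N+](=O)[O-])=[CH2:3].[N:2]#[N:4]`

`C[C@@H:1]1[CH:8]=[C:9](C(F)(F)F)[CH2:3][N:2]=[N:4]1>>C/[CH:1]=[CH:8]/[C:9](C(F)(F)F)=[CH2:3].[N:2]#[N:4]`

One class holds both reactions shown: taken from left to right as drawn, either one is a retro-Diels-Alder loss of dinitrogen from a 3,6-dihydropyridazine to a diene.

The nitro member and the trifluoromethyl member share one skeleton and one set of bond changes. On the left-hand side of each stands a single molecule: a six-membered ring of four carbons and two neighbouring nitrogens, with a methyl group on one ring carbon, one carbon-carbon double bond and one nitrogen-nitrogen double bond. On the right-hand side of each stand two molecules: an open-chain diene and a nitrogen molecule. The ring opens at two places: C1-N4 breaks and C3-N2 breaks. C1-C8 rises to a double bond, and C9-C3 rises to a double bond. C8-C9 drops to a single bond. N2-N4, double on the left, is a triple bond on the right. The chain carbons of the diene are C1, C8, C9 and C3 in that order, with C3 as the methylene end. The one group that is changed stands on C9: a nitro group in the nitro member, a trifluoromethyl group in the trifluoromethyl member. On both sides it sits on an atom whose bonds change, C8-C9 and C9-C3. That atom is next to C3, which loses its bond to nitrogen. C1, which loses the other one, lies two bonds from C9 through C8.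

The structures of reactants and products were optimised once, at B3LYP-D3(BJ)/def2-SVP, and both levels use them; lower means more negative or less positive, and a lower member is named only where the two differ by more than 1.0 kcal/mol; neither the kind of energy nor the medium changes: each number is an electronic reaction energy in the gas phase; both reaction energies are defined alike: the difference between the separate, relaxed molecules of the two sides, with the left-hand side subtracted.

The reaction energies at M06-2X/def2-TZVP are -35.4 kcal/mol (the nitro member) and -37.0 kcal/mol (the trifluoromethyl member): a difference of 1.6 kcal/mol, and the trifluoromethyl member lies lower.

Taken at ωB97M-V/def2-TZVP, the reaction energy is -34.3 kcal/mol in the nitro member's case and -35.5 kcal/mol in the trifluoromethyl member's: the trifluoromethyl member is lower in reaction energy by 1.2 kcal/mol.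

On paper, the trifluoromethyl member's reaction forwards and the nitro member's backwards add up to an exchange, whose energy is the trifluoromethyl member's reaction energy less the nitro member's.

As the level changes, the nitro member's reaction energy shifts by +1.1 kcal/mol, the trifluoromethyl member's by +1.5 kcal/mol; with its sign, the difference is -1.6 kcal/mol before and -1.2 kcal/mol after the change, 0.4 kcal/mol apart.

The count for this class covers 315 pairs built from 253 reactions: 0.3 kcal/mol is the median size of a difference's change, 1.2 kcal/mol that of a reaction energy's shift; in eight pairs out of ten the change is 0.6 kcal/mol or less; ranking is possible at M06-2X/def2-TZVP for 227 pairs: at ωB97M-V/def2-TZVP the ranking comes out the same in 211, opposite in none, too close to call in 16; this pair was itself counted.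

For a pair of the class that was not counted, take the difference at ωB97M-V/def2-TZVP to be its value at M06-2X/def2-TZVP: within 0.6 kcal/mol of that value eight times out of ten; the lower member stays the lower in 211 of 227 pairs that can be ranked; one reaction energy alone shifts by 1.2 kcal/mol in the median, at least double the 0.3 kcal/mol of a difference; the 0.6 kcal/mol reflects how the differences scatter, not how accurate either level is.

This pair: a change of 0.4 kcal/mol in the difference, within the 0.6 kcal/mol that covers eight pairs in ten; the ranking is the same both times: the trifluoromethyl member lies lower at M06-2X/def2-TZVP and at ωB97M-V/def2-TZVP.

How often such an estimate holds was counted on some computed cases of the class; for further cases it may hold less often.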